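In `C[C@H:8]([CH2:2]C#N)[N+:6](C)(C)[O-:9]>>C/[CH:8]=[CH:2]/C#N.C[N:6](C)[OH:9]`, a cyano group sits on C2 and a methyl group on the neighbouring C8, while N6 bears two methyl groups and O9. As drawn, from left to right, this step is a Cope elimination.

What is the reactant? It is an amine oxide: N6 carries a formal positive charge and O9, bonded to N6 alone, a formal negative charge. C8 is a stereocentre bearing one hydrogen besides its methyl group, and C2 is a methylene carbon, one of whose hydrogens is H2.

Which bonds change? H2-C2 breaks and H2-O9 forms, and C8-N6 breaks in the same step.

What is new in the products? C2-C8 rises to a double bond, drawn trans. N6 is now neutral, and O9 bears the former H2 as a hydroxyl group.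

On geometries from B3LYP-D3(BJ)/def2-SVP throughout: electronic energies in the gas phase, with barriers from the reactant at its lowest located minimum. This step's barrier is 12.3 kcal/mol at B3LYP-D3(BJ)/def2-SVP and 15.2 kcal/mol at B3LYP-D3(BJ)/def2-TZVP: it moves by +2.9 kcal/mol. Among the 58 steps of its class computed alike the median move is +2.9 kcal/mol; between +1.7 kcal/mol and +3.7 kcal/mol lie eight of ten: this step lies inside that span. Take the barrier at B3LYP-D3(BJ)/def2-SVP of a next step computed alike and add the median of its class; the barrier at B3LYP-D3(BJ)/def2-TZVP should lie within 1.2 kcal/mol of that: of the steps counted, eight of ten or more bear that out. This step's own barriers, 12.3 kcal/mol at B3LYP-D3(BJ)/def2-SVP and 15.2 kcal/mol at B3LYP-D3(BJ)/def2-TZVP, differ by 2.9 kcal/mol; once the median is added the distance is 0.0 kcal/mol (the sum: 15.2 kcal/mol): within the allowance. This step is itself among the 58 steps counted.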